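`[CH2:2]=[CH:1][CH:8]=[CH2:4].FC(F)[CH:9]=[O:6]>>FC(F)[C@@H:9]1[CH2:2][CH:1]=[CH:8][CH2:4][O:6]1`

`C/[CH:4]=[CH:8]/[CH:1]=[CH2:2].FC(F)[CH:9]=[O:6]>>C[C@H:4]1[CH:8]=[CH:1][CH2:2][C@@H:9](C(F)F)[O:6]1`

Taken from left to right as drawn, each of the two reactions is a hetero-Diels-Alder reaction of a diene with a heterodienophile.

The hydrogen member and the methyl member differ in one group, the one on C4: a hydrogen atom in the first, a methyl group in the second. On the left-hand side of each reaction stand two molecules. One is an open chain of four carbons, C2, C1, C8 and C4, with the double bonds C2-C1 and C8-C4 joined through the single bond C1-C8; in the methyl member the chain carries the methyl group as a fifth carbon. The other is an aldehyde, with the double bond C9-O6 and a difluoromethyl group on C9. The right-hand side is one molecule, a ring of six atoms: five carbons and the oxygen O6. It has two bonds that the left-hand side lacks, C2-C9 and C4-O6. The double bonds C2-C1, C8-C4 and C9-O6 are gone, each of the three now a single bond, and C1-C8 is a double bond. The changed group sits directly on an atom whose bonds change. On the left-hand side of the methyl member it stands on C4, a chain end, where the hydrogen member has a second hydrogen atom; on the right-hand side it stands on C4, the ring carbon bonded to O6.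

The structures of reactants and products were optimised once, at B3LYP-D3(BJ)/def2-SVP, and both levels use them; two reaction energies within 1.0 kcal/mol of each other are too close to call; otherwise the more negative one is named as the lower; the reaction energies compared are electronic ones, for the gas phase; right-hand side less left-hand side, taken between the separate, relaxed molecules of the two sides: that is either member's reaction energy.

At B3LYP-D3(BJ)/def2-SVP, -33.9 kcal/mol is computed as the reaction energy of the hydrogen member, -34.5 kcal/mol as that of the methyl member; the two differ by 0.6 kcal/mol: too close to call.

Taken at ωB97M-V/def2-TZVP, the reaction energy is -33.9 kcal/mol in the hydrogen member's case and -35.2 kcal/mol in the methyl member's: a difference of 1.3 kcal/mol, and the methyl member lies lower.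

The difference, the methyl member's reaction energy less the hydrogen member's, is itself a reaction energy: that of a formal exchange, the methyl member's reaction run forwards and the hydrogen member's run backwards.

On going from B3LYP-D3(BJ)/def2-SVP to ωB97M-V/def2-TZVP the reaction energy of the hydrogen member shifts by 0.0 kcal/mol, the one of the methyl member by -0.7 kcal/mol: the difference goes from -0.6 kcal/mol to -1.3 kcal/mol, a change of 0.7 kcal/mol.

For 1,499 counted pairs from 1,358 reactions of the class, the median shift of a reaction energy is 1.3 kcal/mol in size, the median change of a difference 0.5 kcal/mol; eight in ten differences change by 1.3 kcal/mol or less; ranking is possible at B3LYP-D3(BJ)/def2-SVP for 1,075 pairs: at ωB97M-V/def2-TZVP the ranking comes out the same in 960, opposite in 2, too close to call in 113; this pair is one of the pairs counted for the class.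

For a pair of the class that was not counted, the difference at ωB97M-V/def2-TZVP can be put equal to the one at B3LYP-D3(BJ)/def2-SVP, a rule that is off by 1.3 kcal/mol or less eight times out of ten; the lower member stays the lower in 960 of 1,075 pairs that can be ranked; for a single reaction energy the median shift is 1.3 kcal/mol: at least twice a difference's 0.5 kcal/mol; what is measured is the change of level, not the error of either level.

In this pair the difference changes by 0.7 kcal/mol, within the rule's 1.3 kcal/mol; at B3LYP-D3(BJ)/def2-SVP no lower member can be named, while at ωB97M-V/def2-TZVP the methyl member lies lower.

How often such an estimate holds was counted on some computed cases of the class; for further cases it may hold less often.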